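What is the barrier of the step `Fc1cccc([CH:4]=[O+:7][BH3-:1])c1>>Fc1cccc([CH2:4][O:7][BH2:1])c1`, and how does its value depend on the starting point of the count, the level of theory and the medium?

Read off the drawing, C4 bears the aryl ring and one hydrogen and is double-bonded to O7. The ring carries a fluorine meta to C4. O7 bears a formal positive charge and is bonded to B1, which has a formal negative charge and three hydrogens, H1 among them. On the right, the former H1 sits on C4 and B1 keeps two hydrogens. So the H1-C4 bond forms, the B1-H1 bond breaks and C4-O7 drops to a single bond. As drawn, from left to right, this step is a hydride shift from boron to carbon in the Lewis adduct of a borane and a carbonyl compound.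

The forecaster reasoned that the bond from O7 to boron would make C4 strongly electrophilic. The forecaster pictured H1 sliding across with only a small distortion of a compact arrangement. The forecaster argued that stretching a strong boron-hydrogen bond should still cost energy. The forecaster expected conjugation of the aryl ring with the carbonyl group to raise the barrier a little and the meta fluorine to offset part of this. The forecaster expected the step to run downhill, with a weak carbon-oxygen pi bond and a boron-hydrogen bond traded for a strong carbon-hydrogen bond and a genuine boron-oxygen single bond. The forecaster reasoned that the lost conjugation with the ring should trim this gain.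

Unless something else is named, an energy here is an electronic energy at ωB97M-V/def2-TZVP on geometries from B3LYP-D3(BJ)/def2-SVP in the gas phase, and a barrier is counted from the reactant at its lowest located minimum. For this step the calculation arrives at a barrier of 13.7 kcal/mol in electronic energy above the reactant at its lowest located minimum at ωB97M-V/def2-TZVP//B3LYP-D3(BJ)/def2-SVP in the gas phase. The blind forecast of 13.0 kcal/mol for the barrier in electronic energy above the reactant at its lowest located minimum at ωB97M-V/def2-TZVP//B3LYP-D3(BJ)/def2-SVP in the gas phase lies 0.7 kcal/mol under the calculated value and counts as a hit.

The count can also start from the end of the path itself, which carries a barrier of 13.7 kcal/mol in electronic energy above the minimum at the reactant end of the path at ωB97M-V/def2-TZVP//B3LYP-D3(BJ)/def2-SVP in the gas phase.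

Next, the geometries stay and the method changes. Keeping the structures of the saddle point and of the minima on both sides as B3LYP-D3(BJ)/def2-SVP gave them, the barrier in electronic energy above the reactant at its lowest located minimum in the gas phase is 15.7 kcal/mol at B3LYP-D3(BJ)/def2-SVP, 15.2 kcal/mol at B3LYP-D3(BJ)/6-31G(d), 14.0 kcal/mol at PBE0-D3(BJ)/def2-SVP and 13.7 kcal/mol at ωB97M-V/def2-TZVP. Two of these changes can also be stated as shifts. In electronic energy in the gas phase, the change from B3LYP-D3(BJ)/def2-SVP to B3LYP-D3(BJ)/6-31G(d)//B3LYP-D3(BJ)/def2-SVP moves the barrier, counted from the reactant at its lowest located minimum, by 0.5 kcal/mol, which counts as about the same. In electronic energy in the gas phase, the change from B3LYP-D3(BJ)/def2-SVP to PBE0-D3(BJ)/def2-SVP//B3LYP-D3(BJ)/def2-SVP lowers the barrier, counted from the reactant at its lowest located minimum, by 1.7 kcal/mol.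

Continuum solvent enters last. Going from the gas phase to a conductor-like polarizable continuum model of acetonitrile at B3LYP-D3(BJ)/def2-SVP, in electronic energy, raises the barrier, counted from the reactant at its lowest located minimum, by 3.1 kcal/mol, and going from the gas phase to the SMD (solvation model based on density) continuum model of acetonitrile at B3LYP-D3(BJ)/def2-SVP, in electronic energy, raises the barrier, counted from the reactant at its lowest located minimum, by 3.5 kcal/mol. For the second solvent, going from the gas phase to a conductor-like polarizable continuum model of toluene at B3LYP-D3(BJ)/def2-SVP, in electronic energy, raises the barrier, counted from the reactant at its lowest located minimum, by 1.7 kcal/mol, and going from the gas phase to the SMD (solvation model based on density) continuum model of toluene at B3LYP-D3(BJ)/def2-SVP, in electronic energy, raises the barrier, counted from the reactant at its lowest located minimum, by 1.6 kcal/mol.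

The step delivers a -34.9 kcal/mol reaction energy in electronic energy between the minima at the two ends of the path at ωB97M-V/def2-TZVP//B3LYP-D3(BJ)/def2-SVP in the gas phase. The path also shows a -32.2 kcal/mol reaction energy in electronic energy between the minima at the two ends of the path at B3LYP-D3(BJ)/def2-SVP in the gas phase. The separate molecules show a -35.0 kcal/mol reaction energy in electronic energy between the separate, relaxed molecules of the two sides at ωB97M-V/def2-TZVP//B3LYP-D3(BJ)/def2-SVP in the gas phase. The blind forecast of -38.0 kcal/mol for the reaction energy in electronic energy between the separate, relaxed molecules of the two sides at ωB97M-V/def2-TZVP//B3LYP-D3(BJ)/def2-SVP in the gas phase lies 3.0 kcal/mol under the calculated value.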